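`C=CC[N+:8](=[CH2:2])[O-:5].O=[N+]([O-])[CH:3]=[CH2:4]`

Five atoms make up the ring in which the bonds change: C2, N8 and O5 from one molecule, C3 and C4 from the other. The three-atom partner is `C=CC[N+:8](=[CH2:2])[O-:5]`, where N8 carries a formal positive charge, an allyl group, a double bond to the methylene carbon C2 and a single bond to the negatively charged O5. The two-atom partner is `O=[N+]([O-])[CH:3]=[CH2:4]`, in which C3 bears the nitro group and C4 is the free methylene end of the double bond.

The product `C=CC[N:8]1[CH2:2][C@@H:3]([N+](=O)[O-])[CH2:4][O:5]1` tells which atoms must meet. C2-C3 forms, and O5-C4 forms, so a five-membered ring of one nitrogen, one oxygen and three carbons closes. In the drawn structures C2-N8 drops to a single bond, and C3-C4 drops to a single bond. The nitro group ends on the ring carbon next to C2, and the allyl group stays on N8. In the transition state the reacting atoms form a ring of five atoms, and its shape is exo.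

Several things are open. Where do the two pairs of atoms stand at the start of the stretch in which the bonds change? Is there one stage or are there several? Where on the path does the transition state lie, and how high is it? Where do the atoms stand near the product end?

Two conventions come before any value. On energies, barriers are counted from the complex of the two partners; unless something else is named they are given in electronic energy, in the gas phase, at B3LYP-D3(BJ)/def2-SVP. On bonding, by bond order is meant the Wiberg bond order in the IAO basis.

The place to look at the reactant end is the pair of gaps between the two molecules, C2 to C3 and O5 to C4. In the calculation, 2% into the stretch of the path in which the bonds change, the electronic energy at B3LYP-D3(BJ)/def2-SVP in the gas phase stands at 1.6 kcal/mol above the complex of the two partners; C2-C3 is 2.81 Å long (bond order 0.06), O5-C4 is 2.37 Å long (0.12).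

The next question is how the changes are spread over the path. Along the path the bonds change in one stage. For each new bond there is a mark on that stretch: C2-C3 is half changed at 62% of the stretch of the path in which the bonds change, and O5-C4 is half changed at 53% of that stretch.

Now the top of the path. As for its place, the transition state comes at 49% of that stretch. Judged by how far the bond changes have come, the transition state is early.

How high is that top? The optimised saddle point stands for an 8.2 kcal/mol barrier in electronic energy above the complex of the two partners at B3LYP-D3(BJ)/def2-SVP in the gas phase. An energy evaluated on the same geometries with a second functional yields a 10.4 kcal/mol barrier in electronic energy above the complex of the two partners at ωB97M-V/def2-TZVP//B3LYP-D3(BJ)/def2-SVP in the gas phase.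

What remains is the product end, where the same two contacts are to be looked at again, now as members of the closing ring. The computed path shows that 96% into the stretch of the path in which the bonds change, the electronic energy at B3LYP-D3(BJ)/def2-SVP in the gas phase stands at 17.1 kcal/mol below the complex of the two partners; C2-C3 is 1.71 Å long (bond order 0.86), O5-C4 is 1.50 Å long (0.90).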